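Start at the reactant end of the path, with the two partners as drawn: `C[C:9](C)=[O+:1][O-:5].COC(=O)CC1([SH:6])CC1>>COC(=O)CC1([S:6][C:9](C)(C)[O:1][OH:5])CC1`. As drawn, from left to right, this step is an addition of the S-H bond of a single thiol molecule across a carbonyl oxide, computed in the gas phase. Now read the structures with me. What do you have on the left? C9 carries two methyl groups and a double bond to O1. O1 has a formal positive charge and is joined to O5, which has a formal negative charge. And the thiol? It has a three-membered carbon ring. One ring carbon carries a methylene group with the ester group on it, and the same carbon carries S6, which holds H6.

Now compare the two sides, atom by atom. What has moved? H6 stands on S6 on the left and on O5 on the right, so S6-H6 breaks and O5-H6 is a new bond. S6 has a new partner as well: C9-S6 forms. C9 carries four single bonds on the right, so C9-O1 drops to a single bond. O1 and O5 stay joined to each other. That leaves you three heavy atoms to watch, C9, S6 and O5, and H6, which changes partner.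

For the energies that come, what follows is electronic energy at B3LYP-D3(BJ)/def2-SVP in the gas phase, with each barrier counted from the complex of the two partners, wherever nothing else is named. For the bonds, the charges are IAO charges and the bond orders are of Wiberg's kind, in the IAO basis.

Where does the transition state lie? The transition state lies at 29% of the stretch of the path in which the bonds change. Look there at S6-H6, O5-H6 and C9-S6. At 29% of the stretch of the path in which the bonds change, the electronic energy at B3LYP-D3(BJ)/def2-SVP in the gas phase is 6.3 kcal/mol above the complex of the two partners, with C9-S6 at 2.92 Å (bond order 0.17), O5-H6 at 1.30 Å (0.37), S6-H6 at 1.58 Å (0.58). How high is the climb? It comes out as a 6.3 kcal/mol barrier at B3LYP-D3(BJ)/def2-SVP in the gas phase, in electronic energy, above the complex of the two partners. Beside it stands an 8.2 kcal/mol barrier at ωB97M-V/def2-TZVP//B3LYP-D3(BJ)/def2-SVP in the gas phase, in electronic energy, above the complex of the two partners.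

How far have the bonds come at this transition state? Early or late is judged here by the bond orders: on average the three forming and breaking bonds have come 32% of their way at the transition state (early under 40%, late over 60%), which makes it early; the place on the way, in per cent of the stretch, is a second measure.

Do O5-H6 and S6-H6 change together or one after the other? Along the path O5-H6 and S6-H6 change together. At the transition state itself, O5-H6 and S6-H6 are about equally far along at the transition state. For these two, O5-H6 has made half of its change by 31% of the stretch of the path in which the bonds change, and S6-H6 has made half of its change by 31% of that stretch. And C9-S6? C9-S6 has made half of its change by 50% of that stretch. The path has a single stage.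

Take C9-S6, O5-H6 and S6-H6 once more, at the other edge of the stretch. At 99% of the stretch of the path in which the bonds change, the electronic energy at B3LYP-D3(BJ)/def2-SVP in the gas phase is 16.4 kcal/mol below the complex of the two partners, with C9-S6 at 2.04 Å (bond order 0.83), O5-H6 at 0.99 Å (0.79), S6-H6 at 2.23 Å (0.09). At 99% of that stretch the path is not yet at its end: the energy there lies 8.1 kcal/mol above the minimum at the product end of the path. For the step as drawn, the calculation gives a reaction energy of -24.5 kcal/mol at B3LYP-D3(BJ)/def2-SVP in the gas phase, in electronic energy, between the minima at the two ends of the path.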